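`COC(=O)C[C:9]1=[CH:3][CH:5]=[CH:7][C:1](C)(C)[S:6]1`

The reactant is a six-membered ring with one sulfur atom. S6 is bonded to C1 and to C9. C1 is saturated and carries two methyl groups, and its other ring neighbour is C7. C9 carries a methylene group that leads on to a methyl ester, and C9 is doubly bonded to C3. A second ring double bond joins C5 and C7. The step as drawn is `COC(=O)C[C:9]1=[CH:3][CH:5]=[CH:7][C:1](C)(C)[S:6]1>>COC(=O)C[C:9](/[CH:3]=[CH:5]\[CH:7]=[C:1](C)C)=[S:6]`. As drawn, from left to right, this step is a six-electron ring opening of a 2H-thiopyran, in which the bond from sulfur to the saturated ring carbon breaks, to an open-chain thiocarbonyl compound with a cis middle double bond. S6-C1 breaks. S6-C9, C1-C7 and C5-C3 each rise to a double bond, and C7-C5 and C3-C9 each drop to a single bond.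

The forecaster reasoned that nothing else would be made or broken, so the change should run as one continuous reorganization through a single transition state. It reasoned that the thiocarbonyl would be a poor double bond, so the open compound should lie clearly uphill of the ring. The transition state should then sit late, with S6-C1 largely broken and C1-C7 mostly formed as a double bond. The forecaster thought that the loss of cyclic conjugation (a mistaken premise, as the saturated C1 leaves the ring no cyclic conjugation to lose) and the weak thiocarbonyl would push the barrier up, and it reasoned that the weak bond from sulfur to the quaternary carbon should offset part of that.

Along the path, energies are given in electronic energy at B3LYP-D3(BJ)/def2-SVP in the gas phase and a barrier is counted from the minimum at the reactant end of the path, unless something else is named. The bond orders are of Wiberg's kind, in the IAO basis. The bond to watch is S6-C1. 5% of the way along the stretch of the path in which the bonds change, the electronic energy at B3LYP-D3(BJ)/def2-SVP in the gas phase lies 7.5 kcal/mol above the minimum at the reactant end of the path; S6-C1 measures 2.01 Å (bond order 0.88). At what point of the stretch is S6-C1 midway through its change? S6-C1 has made half of its change by 55% of the stretch of the path in which the bonds change. Where does the transition state lie? The transition state lies at 70% of that stretch. The blind forecast that the transition state would be late holds: judged by how far the bond change has come at the transition state, 72% (under 40% early, over 60% late), the transition state is late; the per cent of the stretch says where it lies on the way, which is another measure. Now the profile as a whole. The blind forecast that the path would run in one stage holds: the path has a single stage.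

Beyond the saddle point the atoms to look at are again S6 and C1. 97% of the way along the stretch of the path in which the bonds change, the electronic energy at B3LYP-D3(BJ)/def2-SVP in the gas phase lies 22.0 kcal/mol above the minimum at the reactant end of the path; S6-C1 measures 2.87 Å (bond order 0.09). The point at 97% of that stretch is not the path's end: its energy stands 5.5 kcal/mol above the minimum at the product end of the path. The step carries a reaction energy of 16.5 kcal/mol at B3LYP-D3(BJ)/def2-SVP in the gas phase, in electronic energy, between the minima at the two ends of the path. How high is the barrier? The calculation gives a 31.7 kcal/mol barrier at ωB97M-V/def2-TZVP//B3LYP-D3(BJ)/def2-SVP in the gas phase, in electronic energy, above the minimum at the reactant end of the path. Alongside it stands a 23.8 kcal/mol barrier at B3LYP-D3(BJ)/def2-SVP in the gas phase, in electronic energy, above the minimum at the reactant end of the path. The blind forecast of 28.0 kcal/mol for the barrier in electronic energy above the minimum at the reactant end of the path at B3LYP-D3(BJ)/def2-SVP in the gas phase turned out 4.2 kcal/mol too high.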